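How far along its path does the saddle point lie in `CC(C)(C)Oc1ccc(-[c:2]2[n:8][s:4][c:6](=O)[o:9]2)o1>>CC(C)(C)Oc1ccc([C:2]#[N+:8][S-:4])o1.O=[C:6]=[O:9]`, and where does that place this step among its like?

Start with the bonds. C2-O9 and S4-C6 are the two that break, and as drawn no bond forms between atoms that were apart. Two further bonds change their order: C2-N8 ends as a triple bond, and C6-O9 rises to a double bond. As drawn, from left to right, this step is a loss of carbon dioxide from a 1,3,4-oxathiazol-2-one to a nitrile sulfide.

Now read the reactant atom by atom: `CC(C)(C)Oc1ccc(-[c:2]2[n:8][s:4][c:6](=O)[o:9]2)o1`. It holds two rings of five atoms each, joined by a single bond. One of them is a furan. Going round the other ring from C2, one meets N8, S4, C6 and O9, and O9 is bonded back to C2. N8 and S4 carry no substituent. C6 bears a carbonyl oxygen outside the ring. C2 bears the furan, and that is the one carbon group on the reacting atoms.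

The furan is attached through a carbon next to its ring oxygen. The other carbon next to that oxygen bears a tert-butoxy group, an oxygen linked to a carbon with three methyl groups. The two remaining furan carbons carry one hydrogen each.

Now the right-hand side. Cutting C2-O9 and S4-C6 divides the ring into two parts, and one molecule becomes two. One part keeps C2, N8 and S4 as an open chain: `CC(C)(C)Oc1ccc([C:2]#[N+:8][S-:4])o1`. In it C2 is triply bonded to N8, N8 carries a formal positive charge, and S4 is the end of the chain with a formal negative charge. The furan still stands on C2, and the tert-butoxy group still stands on the furan. The other part holds C6, O9 and the carbonyl oxygen. This is carbon dioxide, `O=[C:6]=[O:9]`, in which C6 has a double bond to each of its two oxygens. The nitrogen-sulfur bond is present on both sides as drawn, and so is the bond from C2 to the furan.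

How far have C2-O9 and S4-C6 each come at the saddle point of the path joining these two sides?

At B3LYP-D3(BJ)/def2-SVP in the gas phase: electronic energies, counted from the minimum at the reactant end of the path; a bond's progress is the share made of its change in Wiberg bond order between the path's two ends. The barrier comes to 31.3 kcal/mol, the reaction energy to +7.1 kcal/mol. At the saddle point C2-O9 measures 2.05 Å (bond order 0.27) and S4-C6 measures 2.08 Å (bond order 0.62). On the mean the two breaking bonds have come 57% of their way at the saddle point; the 144 steps of its class computed alike show a median of 62%, eight of ten between 61% and 62%: this step lies under the lower end of that span. Of these steps the half with a reaction energy of +8.4 kcal/mol or under has its saddle points at a median of 62%, the other half at 62%: within a point of each other: in this class the two halves do not part; this step is of the less uphill half. Its class beside two others computed alike, in the order of their median reaction energies; each gives that median and the median of how far the bonds have come at the saddle points: a Curtius rearrangement, 205 steps: -47.6 kcal/mol, 34%; a Diels-Alder reaction of a 2-pyrone with an alkene, 32 steps: -13.6 kcal/mol, 40%; this step's class, 144 steps: +8.4 kcal/mol, 62%. In 100 of every 100 steps of this step's class the bond that stands in C2-O9's place is further along at the saddle point than the one in S4-C6's, in 0 the other way round; in 0 the two are level or no call can be made; in this step C2-O9 is the further along. Eight of ten or more of the steps of this step's class keep within one point of its median; allow for as much on a next step of the class. On the same geometries the more reliable ωB97M-V/def2-TZVP gives this step a barrier of 38.1 kcal/mol and a reaction energy of +16.9 kcal/mol. At ωB97M-V/def2-TZVP the median reaction energy for this step's class would be about +17 kcal/mol in place of +8.4 kcal/mol. At ωB97M-V/def2-TZVP the median reaction energy for the Curtius rearrangement would be about -56 kcal/mol in place of -47.6 kcal/mol. At ωB97M-V/def2-TZVP the median reaction energy for the Diels-Alder reaction of a 2-pyrone with an alkene would be about -21 kcal/mol in place of -13.6 kcal/mol.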